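A: Take `CCC/[CH:6]=[CH:4]/[CH2:3][O:8][C:7](OC)=[CH2:5]>>CCC[C@H:6]([CH2:5][C:7](OC)=[O:8])[CH:4]=[CH2:3]`: C5-C6 has to form and O8-C3 has to break.

B: Where do those two bonds lie relative to each other?

A: Count along the chain of reacting atoms: C6, C4, C3, O8, C7, C5. C5 and C6 are its two ends, and O8-C3 is its middle link. The new bond therefore closes the chain's ends while the old one opens its centre.

B: What does each atom of that chain carry as drawn?

A: C6 bears the propyl group and one hydrogen, and it is double-bonded to C4. C3 is a methylene between C4 and O8. C5 is a methylene end, double-bonded to C7, and C7 bears a methoxy group as well as O8.

B: One bond made and one broken leaves the two double bonds. What becomes of them?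

A: C5-C7 drops to a single bond and C4-C6 drops to a single bond. C7-O8 rises to a double bond and C3-C4 rises to a double bond.

B: So O8 starts as a bridge between C3 and C7 and ends on C7 alone, as a carbonyl oxygen?

A: Yes, and C7 with its methoxy group is then the ester group of the product. C5 is the methylene joining that ester carbon to C6. C3 and C4 are the vinyl group on C6, with C3 as its terminal methylene.

B: And C6 itself?

A: It bears hydrogen, the propyl group, the vinyl group and the methylene C5: four different groups, drawn as one stereocentre. Nothing leaves the molecule, and both structures are neutral as drawn.

B: What arrangement do the reacting atoms take at the saddle point?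

A: The optimised structure has C3, C4, C6, C5, C7 and O8 in a ring of six atoms, a boat.

B: No structure was relaxed in a solvent: each number there rests on single points at the gas-phase geometries and is set against the gas phase; energies are electronic, at B3LYP-D3(BJ)/def2-SVP, the barrier counted from the minimum at the reactant end of the path; 0.5 kcal/mol or less counts as about the same.

A: For this step the calculation gives a barrier of 20.2 kcal/mol in the gas phase.

B: Acetonitrile lowers the barrier by 0.8 kcal/mol in the conductor-like model and lowers it by 0.3 kcal/mol in SMD: the second counts as about the same as in the gas phase.

A: Toluene lowers the barrier by 0.4 kcal/mol in the conductor-like model and lowers it by 0.2 kcal/mol in SMD: both count as about the same as in the gas phase.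

B: In the conductor-like model the barrier comes out about the same in acetonitrile and in toluene: 0.4 kcal/mol apart.

A: The charges are IAO charges.

B: The labelled atoms are C3, C4, C5, C6, C7 and O8 as drawn: at them C5-C6 forms, O8-C3 breaks, C7-O8 and C3-C4 rise to double bonds, and C5-C7 and C4-C6 drop to single bonds.

A: At the transition state the labelled atoms bear 0.12 e more charge, signs aside, than at the reactant end of the path. In every 100 steps computed alike whose labelled atoms bear over 0.10 e more charge, signs aside, at the transition state, acetonitrile in the conductor-like model lowers the barrier in 64, raises it in 16 and leaves it about the same in 20: this step belongs to the 64 with the lower barrier; in SMD acetonitrile leaves this step's barrier about the same.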